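`C[C:9]#[N+:7][CH2-:2].CO/[CH:5]=[CH:8]/[N+](=O)[O-]`

Two new bonds have to be made here: C9-C8 forms and C2-C5 forms. The partners are `[CH2-:2][N+:7]#[C:9]C`, whose reacting ends are the methylene carbon C2 and the nitrile carbon C9 with N7 between them, and the alkene `CO/[CH:5]=[CH:8]/[N+](=O)[O-]`, which carries a methoxy group on C5 and a nitro group on C8. In the labelled drawing the step reads `C[C:9]#[N+:7][CH2-:2].CO/[CH:5]=[CH:8]/[N+](=O)[O-]>>CO[C@H:5]1[CH2:2][N:7]=[C:9](C)[C@@H:8]1[N+](=O)[O-]`. The C8-C5 bond drops to a single bond, and the N7-C9 bond drops from a triple to a double bond. The ring that results, `CO[C@H]1CN=C(C)[C@@H]1[N+](=O)[O-]`, has five members, with the methoxy and nitro groups on neighbouring ring carbons.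

So much can be read off the drawings. How high is the hill between the two sides? And from which starting point is that height counted, given that two molecules have to meet before anything happens? Does the answer depend on the method used for the energy, or on the surrounding medium?

A convention comes before any number: barriers are counted from the separated molecules; unless something else is named they are given in electronic energy, in the gas phase, at ωB97M-V/def2-TZVP//B3LYP-D3(BJ)/def2-SVP. With that settled, the saddle point has a barrier of 2.3 kcal/mol in electronic energy above the separated molecules at ωB97M-V/def2-TZVP//B3LYP-D3(BJ)/def2-SVP in the gas phase.

Now the starting point. The two partners form a complex on the way in, and this complex is a zero of its own. Counting from it, the calculation finds a barrier of 5.8 kcal/mol in electronic energy above the complex of the two partners at ωB97M-V/def2-TZVP//B3LYP-D3(BJ)/def2-SVP in the gas phase. At the level used for the geometries the distance between the two zeros is also available: counted from the complex of the two partners the barrier in electronic energy at B3LYP-D3(BJ)/def2-SVP in the gas phase is 5.8 kcal/mol higher than counted from the separated molecules. The depth of the complex is no sharp number here: in a double-zeta basis close partners borrow each other's basis functions, and that lowers both the complex and the transition state by a few kcal/mol against the separated molecules.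

Next the method, with the geometries kept as they are. Side by side, on the geometries optimised at B3LYP-D3(BJ)/def2-SVP, the saddle point's and those of the minima on both sides, the barrier in electronic energy above the separated molecules in the gas phase comes to -0.9 kcal/mol at B3LYP-D3(BJ)/def2-SVP, 5.7 kcal/mol at B3LYP/6-31G(d), -0.2 kcal/mol at PBE0-D3(BJ)/def2-TZVP and 2.3 kcal/mol at ωB97M-V/def2-TZVP. Against the geometry's own level, going from B3LYP-D3(BJ)/def2-SVP to B3LYP/6-31G(d)//B3LYP-D3(BJ)/def2-SVP, in electronic energy in the gas phase, raises the barrier, counted from the separated molecules, by 6.6 kcal/mol. For the other functional, going from B3LYP-D3(BJ)/def2-SVP to PBE0-D3(BJ)/def2-TZVP//B3LYP-D3(BJ)/def2-SVP, in electronic energy in the gas phase, moves the barrier, counted from the separated molecules, by 0.7 kcal/mol, which counts as about the same.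

Finally the medium, with two solvents and two continuum models for each. For toluene in the simple model, going from the gas phase to a conductor-like polarizable continuum model of toluene at B3LYP-D3(BJ)/def2-SVP, in electronic energy, moves the barrier, counted from the separated molecules, by 0.4 kcal/mol, which counts as about the same. With the second model, going from the gas phase to the SMD (solvation model based on density) continuum model of toluene at B3LYP-D3(BJ)/def2-SVP, in electronic energy, raises the barrier, counted from the separated molecules, by 1.1 kcal/mol. For acetonitrile, going from the gas phase to a conductor-like polarizable continuum model of acetonitrile at B3LYP-D3(BJ)/def2-SVP, in electronic energy, moves the barrier, counted from the separated molecules, by 0.6 kcal/mol, which counts as about the same. In its second model, going from the gas phase to the SMD (solvation model based on density) continuum model of acetonitrile at B3LYP-D3(BJ)/def2-SVP, in electronic energy, raises the barrier, counted from the separated molecules, by 1.2 kcal/mol.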